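`C[C:2]#[N+:1][CH2-:7].CC[C:8]#[C:5]C>>CC[C:8]1=[C:5](C)[C:2](C)=[N:1][CH2:7]1`

`C[C:2]#[N+:1][CH2-:7].C[C:5]#[C:8]c1ccccc1>>C[C:2]1=[N:1][CH2:7][C:8](c2ccccc2)=[C:5]1C`

Each of the two reactions drawn here, read from left to right, is a 1,3-dipolar cycloaddition of a nitrile ylide to an alkyne.

The ethyl member and the phenyl member share one dipole, the nitrile ylide `[CH2-:7][N+:1]#[C:2]C`. Its three-atom chain runs from C2, which carries a methyl group and is triple-bonded to N1, through the formally positive N1 to C7, a methylene end with the formal negative charge. Each member has an internal alkyne as its partner, with the triple bond between C5 and C8 and a methyl group on C5. Two bonds form in each reaction, C2-C5 and C7-C8, and no bond breaks. The C5-C8 triple bond drops to a double bond. The one group that is changed is the substituent on C8: an ethyl group in the ethyl member, `C[C:5]#[C:8]CC`, and a phenyl group in the phenyl member, `C[C:5]#[C:8]c1ccccc1`. This group stands directly on C8, an atom of the new C7-C8 bond. Each product is a neutral five-membered ring of N1, C2, C5, C8 and C7, with a double bond between N1 and C2, a double bond between C5 and C8, and C7 as its methylene carbon: `CCC1=C(C)C(C)=NC1` for the ethyl member and `CC1=NCC(c2ccccc2)=C1C` for the phenyl member.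

The geometries come from B3LYP-D3(BJ)/def2-SVP for both levels; the zero of both barriers is the separated molecules; electronic energy and the gas phase apply to every barrier here; no lower barrier is named where the two lie within 1.0 kcal/mol. The ethyl member comes to a barrier of 9.0 kcal/mol at B3LYP-D3(BJ)/def2-SVP, the phenyl member to one of 6.8 kcal/mol, a gap of 2.2 kcal/mol with the phenyl member as the lower. The barriers at B3LYP-D3(BJ)/def2-TZVP are 10.7 kcal/mol for the ethyl member and 8.6 kcal/mol for the phenyl member; between the two lies a gap of 2.1 kcal/mol, the phenyl member being the lower. The change from B3LYP-D3(BJ)/def2-SVP to B3LYP-D3(BJ)/def2-TZVP moves the ethyl member's barrier by +1.7 kcal/mol and the phenyl member's by +1.8 kcal/mol; with its sign, as the phenyl member's barrier less the ethyl member's, the gap reads -2.2 kcal/mol and then -2.1 kcal/mol: a move of 0.1 kcal/mol. Among 242 counted pairs that 245 reactions of the class form, the median size of a barrier's move is 1.6 kcal/mol, that of a gap's move 0.2 kcal/mol; 0.6 kcal/mol or less is the move of eight gaps in ten; of the 167 pairs whose gap is called at B3LYP-D3(BJ)/def2-SVP, the order at B3LYP-D3(BJ)/def2-TZVP is the same in 149, the reverse in none and too close to call in 18; the class's count takes in this pair too. As for a further pair of this class, the gap at B3LYP-D3(BJ)/def2-SVP stands for the gap at B3LYP-D3(BJ)/def2-TZVP, give or take 0.6 kcal/mol in eight cases of ten; a barrier by itself moves by 1.6 kcal/mol in the median, at least twice as far as a gap (0.2 kcal/mol); these numbers leave aside how near either level comes to the truth. Here the gap moves by 0.1 kcal/mol, which is within the allowance of 0.6 kcal/mol; the order of the two holds, with the phenyl member the lower at B3LYP-D3(BJ)/def2-SVP as at B3LYP-D3(BJ)/def2-TZVP.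

How often such an estimate holds was counted on some computed cases of the class; for further cases it may hold less often.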